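Which bonds have to be made and which have to give up order? The labels in `[CH:8]#[N+:4][O-:9].CO/[CH:6]=[CH:7]/[N+](=O)[O-]>>CO[C@@H:6]1[CH:8]=[N:4][O:9][C@H:7]1[N+](=O)[O-]` settle it. C8-C6 forms and O9-C7 forms. C8-N4 drops to a double bond and C6-C7 drops to a single bond. N4-O9 is drawn single on both sides of the arrow, and no link on this list comes wholly apart.

What does each partner bring to those bonds? `[CH:8]#[N+:4][O-:9]` is a nitrile oxide, a chain of three heavy atoms. C8 carries one hydrogen and is triply bonded to N4, which bears a formal positive charge; N4 is singly bonded to O9, which bears a formal negative charge. `CO/[CH:6]=[CH:7]/[N+](=O)[O-]` is an alkene with one substituent at each carbon: C6 carries the methoxy group and C7 the nitro group, and the two groups stand trans across the double bond.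

What do the two ends of the chain join? Walk round `CO[C@@H:6]1[CH:8]=[N:4][O:9][C@H:7]1[N+](=O)[O-]`: C6 is bonded to C8, C8 to N4 by a double bond, N4 to O9, O9 to C7, and C7 back to C6. That is a five-membered ring as drawn. C8 has joined the methoxy-bearing carbon and O9 the nitro-bearing carbon. The formal charges on N4 and O9 are gone, and C8 keeps its hydrogen.

What stands between the partners and that ring? One saddle point, and both new bonds belong to the same step. At the transition state the reacting atoms form a ring of five atoms.

How high is that pass, and how far does its height depend on the surroundings?

No structure was relaxed in a solvent: each number there rests on single points at the gas-phase geometries and is set against the gas phase; energies are electronic, at B3LYP-D3(BJ)/def2-SVP, the barrier counted from the complex of the two partners; 0.5 kcal/mol or less counts as about the same.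

For the closing of this ring the calculation gives a barrier of 23.6 kcal/mol in the gas phase.

With the conductor-like model, acetonitrile lowers the barrier by 1.9 kcal/mol; toluene lowers it by 0.9 kcal/mol.

With SMD, acetonitrile lowers the barrier by 3.2 kcal/mol; toluene lowers it by 1.8 kcal/mol.

Between the conductor-like model and SMD the barrier differs most for acetonitrile: by 1.3 kcal/mol, SMD's being the lower.

The charges are IAO charges.

The labelled atoms are C8, N4 and O9 of the chain and C6 and C7 of the alkene: at them C8-C6 forms, O9-C7 forms, C8-N4 drops to a double bond and C6-C7 drops to a single bond.

Signs aside, the labelled atoms bear 0.39 e less charge at the transition state than at the reactant end of the path.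

In every 100 steps computed alike whose labelled atoms bear over 0.10 e less charge, signs aside, at the transition state, acetonitrile in the conductor-like model lowers the barrier in 31, raises it in 32 and leaves it about the same in 37: this step belongs to the 31 with the lower barrier; in SMD acetonitrile lowers this step's barrier.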